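Which bonds are made and broken in `N#CC[C@@H:6]1[CH2:8][CH2:7][C:3]1=O>>N#CC[CH:6]=[CH2:8].O=[C:3]=[CH2:7]`, and what stands at the atoms that react?

As drawn, from left to right, this step is a [2+2] cycloreversion of a cyclobutanone to a ketene and an alkene.

C7-C8 and C6-C3 have to break, and both lie in the ring of the reactant. No two atoms that are apart in the reactant become bonded: the new bonds on the product side are second bonds between partners already joined, as C8-C6 rises to a double bond and C7-C3 rises to a double bond.

The reactant `N#CC[C@@H:6]1[CH2:8][CH2:7][C:3]1=O` is a cyclobutanone, a ring of four carbon atoms, one of them a carbonyl carbon. That carbonyl carbon is C3. C7 and C8 are methylene groups, and C6 bears one hydrogen and the cyanomethyl group and is a stereocentre as drawn. On the product side, C3 and C7 make up the ketene `[CH2:7]=[C:3]=O`, with C7 as its methylene end. C6 and C8 make up the alkene `[CH2:8]=[CH:6]CC#N`, with C8 as its methylene end and the cyanomethyl group on C6, which is no stereocentre there.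

By reaction energy is meant the difference between the separate, relaxed molecules of the two sides; both levels are run on one set of geometries, from B3LYP-D3(BJ)/def2-SVP; the comparison is of electronic energies in the gas phase. For this step the calculation gives a reaction energy of 24.4 kcal/mol at M06-2X/def2-TZVP and of 26.6 kcal/mol at ωB97M-V/def2-TZVP; the shift is +2.2 kcal/mol. Within the class, over 53 counted steps, the median shift is +2.3 kcal/mol, with eight of ten between +2.0 kcal/mol and +2.7 kcal/mol; this step is among those counted and lies inside that span. With a further step of this class in hand, the reaction energy at ωB97M-V/def2-TZVP is estimated as the one at M06-2X/def2-TZVP plus 2.3 kcal/mol, with a margin of 0.4 kcal/mol, as far as that span reaches from the median; it is the shift's spread that the margin measures: how near either level comes to the true value is another matter. Worked on this step, 24.4 kcal/mol plus 2.3 kcal/mol makes 26.7 kcal/mol, against 26.6 kcal/mol at ωB97M-V/def2-TZVP; the difference, 0.1 kcal/mol, is inside the margin.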